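Take the drawing first and look at what sits on the reacting atoms: `O=C1CC[N+:1](=[CH2:8])[N-:2]1.C[C:6]#[C:9]c1ccoc1>>C[C:6]1=[C:9](c2ccoc2)[CH2:8][N:1]2CCC(=O)[N:2]21`. In the ring partner, N1 carries a positive charge and holds the methylene carbon C8 by a double bond. Its neighbour N2 carries a negative charge and is bonded to the carbonyl carbon of the five-membered ring. In the alkyne, C6 bears a methyl group, C9 bears a furan ring, and a triple bond joins the two. What has to change? C8-C9 forms, N2-C6 forms, C8-N1 drops to a single bond, and C9-C6 is a double bond in the product.

As drawn, from left to right, this step is a 1,3-dipolar cycloaddition of an azomethine imine to an alkyne.

How high should the barrier be? The forecaster reasoned that the acyl group on N2 would make the ring partner less reactive. The forecaster judged that the alkyne with its methyl and furan groups was no activated partner either. Both factors should raise the barrier. Placing the methyl-bearing C6 beside N2 should ease the approach. For the overall energy, the forecaster reasoned that the new sigma bonds should outweigh the weak alkyne pi bond and that conjugation with the furan ring should help. The loss of delocalisation in the ring partner would temper that gain.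

Energies are given in electronic energy at ωB97M-V/def2-TZVP//B3LYP-D3(BJ)/def2-SVP in the gas phase and a barrier is counted from the separated molecules, unless something else is named.

So how high is it? The calculation finds a barrier that comes to 10.8 kcal/mol above the separated molecules, in electronic energy at ωB97M-V/def2-TZVP//B3LYP-D3(BJ)/def2-SVP in the gas phase. The blind forecast of 20.0 kcal/mol for the barrier in electronic energy above the separated molecules at ωB97M-V/def2-TZVP//B3LYP-D3(BJ)/def2-SVP in the gas phase came out 9.2 kcal/mol too high.

Now walk through the kinds of energy. With zero-point energy included you have a barrier that comes to 12.1 kcal/mol above the separated molecules, in electronic energy with zero-point energy at ωB97M-V/def2-TZVP//B3LYP-D3(BJ)/def2-SVP in the gas phase. Enthalpy brings a barrier that comes to 11.5 kcal/mol above the separated molecules, in enthalpy at ωB97M-V/def2-TZVP//B3LYP-D3(BJ)/def2-SVP in the gas phase.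

What is the free energy of activation? It is the difference in Gibbs free energy between the transition state and the starting molecules, the quantity that enters the rate in transition-state theory.

The harmonic treatment yields a barrier that comes to 26.3 kcal/mol above the separated molecules, in free energy (harmonic, 1 atm) at ωB97M-V/def2-TZVP//B3LYP-D3(BJ)/def2-SVP in the gas phase. Treating the low modes after Grimme brings a barrier that comes to 26.3 kcal/mol above the separated molecules, in free energy (low modes after Grimme, 1 atm) at ωB97M-V/def2-TZVP//B3LYP-D3(BJ)/def2-SVP in the gas phase. Change the standard state as well and you reach a barrier that comes to 24.4 kcal/mol above the separated molecules, in free energy (low modes after Grimme, 1 M) at ωB97M-V/def2-TZVP//B3LYP-D3(BJ)/def2-SVP in the gas phase.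

From where do you count? So far the zero has been the separated molecules. The two partners also form a complex at the reactant end of the path, and from that minimum you get a barrier that comes to 20.2 kcal/mol above the complex of the two partners, in electronic energy at ωB97M-V/def2-TZVP//B3LYP-D3(BJ)/def2-SVP in the gas phase. Its counterpart is a barrier that comes to 21.8 kcal/mol above the complex of the two partners, in free energy (low modes after Grimme, 1 M) at ωB97M-V/def2-TZVP//B3LYP-D3(BJ)/def2-SVP in the gas phase. How far apart do the two zeros lie?

Counted from the complex of the two partners the barrier in electronic energy at B3LYP-D3(BJ)/def2-SVP in the gas phase is 11.0 kcal/mol higher than counted from the separated molecules. The depth of the complex is no sharp number here: in a double-zeta basis close partners borrow each other's basis functions, and that lowers both the complex and the transition state by a few kcal/mol against the separated molecules.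

Where does the step lead? The path ends with a reaction energy that comes to -49.0 kcal/mol between the minima at the two ends of the path, in electronic energy at ωB97M-V/def2-TZVP//B3LYP-D3(BJ)/def2-SVP in the gas phase. The geometry method has a reaction energy that comes to -49.6 kcal/mol between the minima at the two ends of the path, in electronic energy at B3LYP-D3(BJ)/def2-SVP in the gas phase. The separated species give a reaction energy that comes to -58.7 kcal/mol between the separate, relaxed molecules of the two sides, in electronic energy at ωB97M-V/def2-TZVP//B3LYP-D3(BJ)/def2-SVP in the gas phase. The blind forecast of -45.0 kcal/mol for the reaction energy in electronic energy between the separate, relaxed molecules of the two sides at ωB97M-V/def2-TZVP//B3LYP-D3(BJ)/def2-SVP in the gas phase came out 13.7 kcal/mol too high.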